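Student: How high is the barrier for moving the aldehyde hydrogen of `O=CC(=O)CO` onto its own oxygen, and what does the saddle point look like?

Tutor: Let me begin with what the forecaster could see, and what not. It had the two drawn structures, the list of bonds that change, and the method and medium that were to be used. It had no energy, no length and no bond order from the calculation. The labelled reaction is `O=C(CO)[CH:4]=[O:5]>>[O-]C(CO)=[C+:4][OH:5]`. Reading it off the drawing, H4 starts on the aldehyde carbon C4 and ends on the oxygen O5 of that same group. C4-H4 breaks and O5-H4 forms. C4, O5 and H4 are the only reacting atoms, so at the saddle point they make a ring of three atoms. The product `[O-]C(=[C+:4][OH:5])CO` is drawn with a formal positive charge on C4 and a formal negative charge on the oxygen of the neighbouring ketone. The hydroxymethyl group is attached to the ketone carbon and takes no part in the bond changes.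

From there the forecaster reasoned as follows. The forecaster pictured the hydrogen passing through a tight three-centre arrangement, roughly midway between carbon and oxygen. It reasoned that nothing could help from outside, since the motion is unimolecular and the hydroxymethyl group should be unable to reach H4. The forecaster thought that conjugation with the adjacent ketone would ease the product and the saddle point somewhat. It still expected a very costly step. The forecaster assumed that the product would lie high above the reactant, and it concluded that the transition state should therefore be late. For the geometry it expected two stretched partial bonds of roughly equal length, with the one to oxygen expected slightly shorter than the one to carbon.

Now to the calculation, starting with the geometry. In the reactant the optimised structure has C4-H4 measuring 1.12 Å at the reactant end of the path. At the saddle point the same bond appears as C4-H4 measuring 1.26 Å at the transition state. The forecast of 1.25 Å for C4-H4 was 0.01 Å too short, which counts as a hit. The partner bond to oxygen is found as O5-H4 measuring 1.18 Å, on its way to O5-H4 measuring 0.97 Å at the product end of the path. On that distance, the blind forecast of 1.21 Å for O5-H4 at the transition state was 0.03 Å too long, which counts as a hit.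

Next comes the energy, and a convention is needed for it: barriers are counted from the minimum at the reactant end of the path; unless something else is named they are given in electronic energy, in the gas phase, at ωB97M-V/def2-TZVP//B3LYP-D3(BJ)/def2-SVP. The climb to the three-membered saddle point comes out as a barrier of 85.4 kcal/mol in electronic energy above the minimum at the reactant end of the path at ωB97M-V/def2-TZVP//B3LYP-D3(BJ)/def2-SVP in the gas phase. The blind forecast of 78.0 kcal/mol for the barrier in electronic energy above the minimum at the reactant end of the path at ωB97M-V/def2-TZVP//B3LYP-D3(BJ)/def2-SVP in the gas phase was 7.4 kcal/mol too low. The other end of the path is described by a reaction energy in electronic energy between the minima at the two ends of the path at ωB97M-V/def2-TZVP//B3LYP-D3(BJ)/def2-SVP in the gas phase that comes to 48.6 kcal/mol.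

Student: And how far along the path does the saddle point stand?

Tutor: That question is asked of the bond orders, and here charges are IAO charges and bond orders are Wiberg bond orders in the IAO basis, at B3LYP-D3(BJ)/def2-SVP. The migrating hydrogen has a C4-H4 bond order of 0.48 at the transition state and an O5-H4 bond order of 0.35. Set against the two ends of the path, C4-H4 has covered 47% of the way to its product bond order, and O5-H4 has covered 37% of the way to its product bond order. The carbonyl bond itself shows a C4-O5 bond order of 1.77. The hydrogen carries 0.11 e on H4 at the reactant end of the path and 0.39 e on H4 at the transition state. For the pair of bonds to hydrogen, on average the two forming and breaking bonds stand at 42% of their change in bond order. Along the path the bonds change in one stage. As for the place of the saddle point, the blind forecast that the transition state would be late does not hold: this is a central transition state.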